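Let us start with what stands on the board. The diene `[CH2:3]=[CH:4]/[CH:2]=[CH:9]\OC(C)=O` carries an acetoxy group on C9, and its other terminus, C3, is a plain methylene end. The partner `N#C/[CH:8]=[CH:6]/Cl` has a cyano group on C8 and a chlorine on C6. Two bonds form, C3-C6 and C9-C8, and the reacting atoms make a ring of six at the exo transition state. In the drawn product C3-C4, C2-C9 and C6-C8 each drop to a single bond, while C4-C2 rises to a double bond.

From the structures alone, the forecaster reasoned that the acetoxy oxygen pushes up the diene's filled frontier orbital and that the cyano group pulls down the partner's empty one. It reasoned that the gap between the two orbitals is therefore small, so the barrier should lie under that of the unsubstituted parent pair. The chlorine and the cis acetoxy group were expected to give some of that advantage back. For the reaction energy, the forecaster argued that two pi bonds are traded for two sigma bonds, which should release much energy, with a small deduction expected for three neighbouring substituents on the new ring.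

Now we need a convention: energies are given in electronic energy at ωB97M-V/def2-TZVP//B3LYP-D3(BJ)/def2-SVP in the gas phase, unless something else is named, and a barrier is counted from the separated molecules. At the saddle point we find a barrier of 22.3 kcal/mol in electronic energy above the separated molecules at ωB97M-V/def2-TZVP//B3LYP-D3(BJ)/def2-SVP in the gas phase. On the height, the blind forecast of 17.0 kcal/mol for the barrier in electronic energy above the separated molecules at ωB97M-V/def2-TZVP//B3LYP-D3(BJ)/def2-SVP in the gas phase came out 5.3 kcal/mol too low. Across the whole step we have a reaction energy in electronic energy between the separate, relaxed molecules of the two sides at ωB97M-V/def2-TZVP//B3LYP-D3(BJ)/def2-SVP in the gas phase that comes to -48.4 kcal/mol. The blind forecast of -36.0 kcal/mol for the reaction energy in electronic energy between the separate, relaxed molecules of the two sides at ωB97M-V/def2-TZVP//B3LYP-D3(BJ)/def2-SVP in the gas phase came out 12.4 kcal/mol too high.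

Next we walk through the kinds of energy. With vibrations in their ground states, going from electronic energy to electronic energy with zero-point energy at B3LYP-D3(BJ)/def2-SVP in the gas phase raises the barrier, counted from the separated molecules, by 1.5 kcal/mol. As for the enthalpy, going from electronic energy to enthalpy at B3LYP-D3(BJ)/def2-SVP in the gas phase moves the barrier, counted from the separated molecules, by 0.6 kcal/mol, which counts as about the same. The harmonic free energy brings us to a barrier of 37.8 kcal/mol in free energy (harmonic, 1 atm) above the separated molecules at ωB97M-V/def2-TZVP//B3LYP-D3(BJ)/def2-SVP in the gas phase. The treatment after Grimme lets each vibration's entropy lie between that of a harmonic oscillator and that of a free rotor, closer to the rotor the softer the vibration, while zero-point energy and enthalpy stay harmonic. Treated that way, the same saddle point has a barrier of 38.1 kcal/mol in free energy (low modes after Grimme, 1 atm) above the separated molecules at ωB97M-V/def2-TZVP//B3LYP-D3(BJ)/def2-SVP in the gas phase. With the other standard state it is a barrier of 36.2 kcal/mol in free energy (low modes after Grimme, 1 M) above the separated molecules at ωB97M-V/def2-TZVP//B3LYP-D3(BJ)/def2-SVP in the gas phase.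

Then the levels of theory: on the geometries optimised at B3LYP-D3(BJ)/def2-SVP, the saddle point's and those of the minima on both sides, the barrier in electronic energy above the separated molecules in the gas phase comes to 14.6 kcal/mol at B3LYP-D3(BJ)/def2-SVP, 13.9 kcal/mol at B3LYP-D3(BJ)/6-31G(d), 21.4 kcal/mol at M06-2X/def2-TZVP, 12.8 kcal/mol at PBE0-D3(BJ)/def2-SVP and 22.3 kcal/mol at ωB97M-V/def2-TZVP. Against the geometry's own level, in electronic energy in the gas phase, the change from B3LYP-D3(BJ)/def2-SVP to M06-2X/def2-TZVP//B3LYP-D3(BJ)/def2-SVP raises the barrier, counted from the separated molecules, by 6.9 kcal/mol. Likewise, in electronic energy in the gas phase, the change from B3LYP-D3(BJ)/def2-SVP to PBE0-D3(BJ)/def2-SVP//B3LYP-D3(BJ)/def2-SVP lowers the barrier, counted from the separated molecules, by 1.8 kcal/mol. Finally the media: going from the gas phase to a conductor-like polarizable continuum model of acetonitrile at B3LYP-D3(BJ)/def2-SVP, in electronic energy, raises the barrier, counted from the separated molecules, by 1.6 kcal/mol, and going from the gas phase to the SMD (solvation model based on density) continuum model of toluene at B3LYP-D3(BJ)/def2-SVP, in electronic energy, moves the barrier, counted from the separated molecules, by 0.2 kcal/mol, which counts as about the same.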